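How high is the barrier of this step, and how far does the quoted number depend on the kind of energy and on the starting point of the count? In `CO[c:3]1o[cH:5][cH:9][cH:6]1.C/[N:8]=[CH:4]/c1ccncc1>>CO[C@:3]12O[C@H:5]([CH:9]=[CH:6]1)[N:8](C)[C@H:4]2c1ccncc1`, the methoxy group sits on C3, one of the two furan carbons next to the ring oxygen, and C5, the other one, carries hydrogen. The imine has a methyl group on N8 and a pyridine ring on C4. Two bonds form, C3-C4 and C5-N8. C4-N8 drops to a single bond, C3-C6 and C9-C5 drop to single bonds, and C6-C9 rises to a double bond. As drawn, from left to right, this step is a hetero-Diels-Alder reaction of a diene with a heterodienophile. The transition state is exo, with the reacting atoms in a ring of six.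

The forecaster reasoned that the furan ring would sacrifice its stabilisation, and that an imine would be a less willing partner than an activated carbon-carbon double bond. The methoxy group should make the ring more nucleophilic and lower the barrier relative to bare furan. The pyridine ring should help a little by making C4 a better electrophile. The forecaster reasoned that C3 would be comfortable with two oxygens on it, and that the new bicycle would offset part of that gain. The forecaster concluded that the step would face a barrier despite the methoxy group, and would end mildly downhill.

Turning to the numbers, what follows is electronic energy at ωB97M-V/def2-TZVP on geometries from B3LYP-D3(BJ)/def2-SVP in the gas phase, with each barrier counted from the separated molecules, wherever nothing else is named. The calculation places the saddle point at a 25.7 kcal/mol barrier at ωB97M-V/def2-TZVP//B3LYP-D3(BJ)/def2-SVP in the gas phase, in electronic energy, above the separated molecules. The blind forecast of 28.0 kcal/mol for the barrier in electronic energy above the separated molecules at ωB97M-V/def2-TZVP//B3LYP-D3(BJ)/def2-SVP in the gas phase was 2.3 kcal/mol too high.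

The next kind of energy brings a 26.9 kcal/mol barrier at ωB97M-V/def2-TZVP//B3LYP-D3(BJ)/def2-SVP in the gas phase, in electronic energy with zero-point energy, above the separated molecules. Enthalpy shows a 26.2 kcal/mol barrier at ωB97M-V/def2-TZVP//B3LYP-D3(BJ)/def2-SVP in the gas phase, in enthalpy, above the separated molecules. Free energy shows a 41.0 kcal/mol barrier at ωB97M-V/def2-TZVP//B3LYP-D3(BJ)/def2-SVP in the gas phase, in free energy (harmonic, 1 atm), above the separated molecules. Treating the low modes differently gives a 41.4 kcal/mol barrier at ωB97M-V/def2-TZVP//B3LYP-D3(BJ)/def2-SVP in the gas phase, in free energy (low modes after Grimme, 1 atm), above the separated molecules. The standard state of a free energy fixes the pressure or concentration at which each species is counted, and a dissolved species is referred to a fixed concentration. Changing the standard state gives a 39.1 kcal/mol barrier at ωB97M-V/def2-TZVP//B3LYP-D3(BJ)/def2-SVP in the gas phase, in free energy (harmonic, 1 M), above the separated molecules. With the low modes treated as before, the figure is a 39.5 kcal/mol barrier at ωB97M-V/def2-TZVP//B3LYP-D3(BJ)/def2-SVP in the gas phase, in free energy (low modes after Grimme, 1 M), above the separated molecules.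

The count can also start from the complex of the two partners. That zero gives a 31.6 kcal/mol barrier at ωB97M-V/def2-TZVP//B3LYP-D3(BJ)/def2-SVP in the gas phase, in electronic energy, above the complex of the two partners. In free energy the same zero gives a 35.2 kcal/mol barrier at ωB97M-V/def2-TZVP//B3LYP-D3(BJ)/def2-SVP in the gas phase, in free energy (harmonic, 1 atm), above the complex of the two partners. Counted from the complex of the two partners the barrier in electronic energy at B3LYP-D3(BJ)/def2-SVP in the gas phase is 8.4 kcal/mol higher than counted from the separated molecules. One caution: in a basis of this size each partner borrows the other's basis functions once the two are close, which lowers the complex and the transition state by a few kcal/mol against the separated molecules (basis-set superposition).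

The step carries a -5.1 kcal/mol reaction energy at ωB97M-V/def2-TZVP//B3LYP-D3(BJ)/def2-SVP in the gas phase, in electronic energy, between the separate, relaxed molecules of the two sides. On the energy of the whole step, the blind forecast of -9.0 kcal/mol for the reaction energy in electronic energy between the separate, relaxed molecules of the two sides at ωB97M-V/def2-TZVP//B3LYP-D3(BJ)/def2-SVP in the gas phase was 3.9 kcal/mol too low. The path carries a 2.2 kcal/mol reaction energy at ωB97M-V/def2-TZVP//B3LYP-D3(BJ)/def2-SVP in the gas phase, in electronic energy, between the minima at the two ends of the path. The same path shows an 8.9 kcal/mol reaction energy at B3LYP-D3(BJ)/def2-SVP in the gas phase, in electronic energy, between the minima at the two ends of the path.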